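This case concerns one substrate and one step, and the discussion stays with what the calculation shows of that step. The substrate `CC[CH2:3][C:5]1([Se@@:8](C)=[O:2])CCC1` holds a four-membered carbon ring. C5, a carbon of that ring, carries a selenium atom, Se8, and a propyl chain joined through C3. Se8 bears a methyl group and the oxygen O2, drawn with a double bond. C3, the chain carbon next to C5, bears an ethyl group and two hydrogens, one of them named H3. Counted along the drawn bonds, the way from O2 to H3 runs through Se8, C5 and C3.

The reaction as drawn is `CC[CH2:3][C:5]1([Se@@:8](C)=[O:2])CCC1>>CC[CH:3]=[C:5]1CCC1.C[Se:8][OH:2]`. As drawn, from left to right, this step is a selenoxide syn elimination. In the drawing, H3 passes from C3 to O2: H3-O2 forms and H3-C3 breaks. C5-Se8 breaks as well, which separates the selenium fragment `C[Se:8][OH:2]` from the hydrocarbon `CC[CH:3]=[C:5]1CCC1`, and C3-C5 rises to a double bond while Se8-O2 drops to a single bond. The ring stays intact in the drawing, and so does the ethyl group on C3. In `C[Se:8][OH:2]` the methyl group and O2 stand on Se8, and the former H3 stands on O2.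

The path has a single stage. For the energies that now enter, unless something else is named, barriers are counted from the minimum at the reactant end of the path and given in electronic energy, in the gas phase, at B3LYP-D3(BJ)/def2-SVP. For the bonds, the charges are IAO charges and the bond orders are of Wiberg's kind, in the IAO basis.

Look at H3 with its partners C3 and O2, and at Se8 on C5. 24% into the stretch of the path in which the bonds change, the electronic energy at B3LYP-D3(BJ)/def2-SVP in the gas phase stands at 8.8 kcal/mol above the minimum at the reactant end of the path; H3-O2 is 1.91 Å long (bond order 0.07), H3-C3 is 1.11 Å long (0.87), C5-Se8 is 2.29 Å long (0.68).

Where does the transition state lie? The transition state lies at 61% of the stretch of the path in which the bonds change. How far have the bond changes come at that point? Judged by how far the bond changes have come at the transition state, 47% on average (under 40% early, over 60% late), the transition state is central; the per cent of the stretch says where it lies on the way, which is another measure. How do H3-C3 and H3-O2 compare there? H3-C3 and H3-O2 are about equally far along at the transition state.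

How high is the transition state? The calculation gives a barrier of 18.4 kcal/mol at B3LYP-D3(BJ)/def2-SVP in the gas phase, in electronic energy, above the minimum at the reactant end of the path. Beside it stands a barrier of 26.4 kcal/mol at ωB97M-V/def2-TZVP//B3LYP-D3(BJ)/def2-SVP in the gas phase, in electronic energy, above the minimum at the reactant end of the path.

What do H3-O2, H3-C3 and C5-Se8 look like at the transition state? 61% into the stretch of the path in which the bonds change, the electronic energy at B3LYP-D3(BJ)/def2-SVP in the gas phase stands at 18.4 kcal/mol above the minimum at the reactant end of the path; H3-O2 is 1.34 Å long (bond order 0.36), H3-C3 is 1.28 Å long (0.53), C5-Se8 is 2.58 Å long (0.38).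

The point at 61% of that stretch is not the path's end: its energy stands 27.0 kcal/mol above the minimum at the product end of the path. For the step as a whole, the calculation arrives at a -8.6 kcal/mol reaction energy at B3LYP-D3(BJ)/def2-SVP in the gas phase, in electronic energy, between the minima at the two ends of the path.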